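I have one pair of starting structures: the diene `Cl[C:5]1=[CH:6][CH:2]=[CH:4]CC1` and the alkene `COC(=O)[CH:9]=[CH2:1]`. What differs is how they join. I read off the atoms. C5 carries the chlorine and is double-bonded to C6. C6 is joined to C2 by a single bond, and C2 is double-bonded to C4. The ring of the diene has six atoms, two of them methylene carbons that take no part in the bond changes. In the alkene, C9 carries the ester group and C1 is the methylene end.

Two bonds must form, one at C5 and one at C4. C5 can take C9, and then C4 takes C1: those are the ortho paths. C5 can take C1, and then C4 takes C9: those are the meta paths. Written out, the endo ortho path is `Cl[C:5]1=[CH:6][CH:2]=[CH:4]CC1.COC(=O)[CH:9]=[CH2:1]>>COC(=O)[C@@H:9]1[C@@:5]2(Cl)CC[C@H:4]([CH:2]=[CH:6]2)[CH2:1]1`, and the exo meta path is `Cl[C:5]1=[CH:6][CH:2]=[CH:4]CC1.COC(=O)[CH:9]=[CH2:1]>>COC(=O)[C@H:9]1[C@H:4]2CC[C@:5](Cl)([CH:6]=[CH:2]2)[CH2:1]1`. Each connection goes by two names, endo and exo. That gives me four paths: endo ortho, exo meta, exo ortho and endo meta. The bonds made are the same under both names.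

On all four, C6-C2 rises to a double bond, and C5-C6, C2-C4 and C9-C1 drop to single bonds. At each transition state the reacting atoms form a ring of six atoms.

Now the open questions. How long are the two new bonds at each transition state? How far has each come? How high is each barrier? What sets the paths apart?

I need a measure of how far a bond has come. By bond order is meant the Wiberg bond order in the IAO basis, at B3LYP-D3(BJ)/def2-SVP.

I start with the endo ortho path. The optimised structure shows lengths of 2.48 Å for C5-C9 and 2.07 Å for C4-C1 at the transition state of the endo ortho path. C5-C9 stands at 25% of its change in bond order, and C4-C1 stands at 46% of its change in bond order.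

Now the height of this structure. Unless something else is named, an energy here is an electronic energy at ωB97M-V/def2-TZVP on geometries from B3LYP-D3(BJ)/def2-SVP in the gas phase, and a barrier is counted from the separated molecules. The calculation gives a barrier of 17.1 kcal/mol in electronic energy above the separated molecules at ωB97M-V/def2-TZVP//B3LYP-D3(BJ)/def2-SVP in the gas phase on the endo ortho path.

Next comes the exo meta path, with the other pair of bonds. C5-C1 at the transition state of the exo meta path, 2.16 Å, is shorter than C4-C9, 2.40 Å. C5-C1 stands at 40% of its change in bond order at the transition state of the exo meta path, and C4-C9 stands at 29% of its change in bond order. Computed, the height comes to a barrier of 18.2 kcal/mol in electronic energy above the separated molecules at ωB97M-V/def2-TZVP//B3LYP-D3(BJ)/def2-SVP in the gas phase on the exo meta path.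

I go back to the ortho connection under its other name, the exo ortho path. Its optimised structure shows lengths of 2.51 Å for C5-C9 and 2.09 Å for C4-C1 at the transition state of the exo ortho path. C5-C9 stands at 25% of its change in bond order, and C4-C1 stands at 45% of its change in bond order. For this one the calculation finds a barrier of 18.2 kcal/mol in electronic energy above the separated molecules at ωB97M-V/def2-TZVP//B3LYP-D3(BJ)/def2-SVP in the gas phase on the exo ortho path.

The endo meta path remains. C4-C9 at the transition state of the endo meta path, 2.36 Å, is longer than C5-C1, 2.16 Å. C5-C1 stands at 40% of its change in bond order at the transition state of the endo meta path, and C4-C9 stands at 29% of its change in bond order. This path has, in the calculation, a barrier of 17.3 kcal/mol in electronic energy above the separated molecules at ωB97M-V/def2-TZVP//B3LYP-D3(BJ)/def2-SVP in the gas phase on the endo meta path.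

With all four barriers in view, I have a range of 1.1 kcal/mol between the lowest and the highest value of the barrier in electronic energy above the separated molecules at ωB97M-V/def2-TZVP//B3LYP-D3(BJ)/def2-SVP in the gas phase in the series.

I set the paths side by side, the endo ortho path against each exo path in turn. From the exo ortho path to the endo ortho path the barrier in electronic energy above the separated molecules at ωB97M-V/def2-TZVP//B3LYP-D3(BJ)/def2-SVP in the gas phase goes down by 1.1 kcal/mol, from 18.2 kcal/mol to 17.1 kcal/mol. From the exo meta path to the endo ortho path the barrier in electronic energy above the separated molecules at ωB97M-V/def2-TZVP//B3LYP-D3(BJ)/def2-SVP in the gas phase goes down by 1.1 kcal/mol, from 18.2 kcal/mol to 17.1 kcal/mol.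

Now the two endo paths. The barrier in electronic energy above the separated molecules at ωB97M-V/def2-TZVP//B3LYP-D3(BJ)/def2-SVP in the gas phase of the endo ortho path and that of the endo meta path lie 0.2 kcal/mol apart, which counts as about the same. The endo ortho path and the endo meta path lie too close to name a winner.

What sets the transition states apart? I take one question at a time. What does the choice of connection do under the exo name? The barrier in electronic energy above the separated molecules at ωB97M-V/def2-TZVP//B3LYP-D3(BJ)/def2-SVP in the gas phase on the exo ortho path, 18.2 kcal/mol, and that on the exo meta path, 18.2 kcal/mol, are about the same. And what does the choice of name do on the meta connection? The barrier in electronic energy above the separated molecules at ωB97M-V/def2-TZVP//B3LYP-D3(BJ)/def2-SVP in the gas phase on the exo meta path, 18.2 kcal/mol, and that on the endo meta path, 17.3 kcal/mol, are about the same.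

Which new bond has come further on the ortho connection? At the transition state of the endo ortho path, C5-C9 is less advanced than C4-C1. The exo name gets the same question. At the transition state of the exo ortho path, C4-C1 is further along than C5-C9.

One question is left: where on the way do these four structures stand? The transition state is early in all four paths.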